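Note to self: start with the drawing, `CCOC(=O)/[CH:3]=[CH:8]/[CH2:2][O:4][C:1](C)=[CH2:6]`, and walk along the chain from the ester end. C3 carries the ethyl ester group and is double-bonded to C8. C8 has one hydrogen and is joined to the methylene carbon C2, and C2 is bonded to the ether oxygen O4. On the other side of O4 sits C1, which carries a methyl group and is double-bonded to the methylene end C6. So the reacting chain has two substituents: the ester on C3 and the methyl on C1. C8, C2 and C6 carry nothing but hydrogen.

Now the product, `[CH2:2]=[CH:8][C@@H:3]([CH2:6][C:1](C)=[O:4])C(=O)OCC`. C3 keeps the ester and has C6 and C8 as neighbours. C8 and C2 make up a terminal vinyl group. C6 is a methylene between C3 and the ketone carbon C1, which keeps its methyl and has O4 as its carbonyl oxygen.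

Reading one drawing against the other gives the bond changes. C6-C3 forms and O4-C2 breaks. C1-O4 rises to a double bond and C2-C8 rises to a double bond. C6-C1 drops to a single bond and C8-C3 drops to a single bond. The whole thing written out is `CCOC(=O)/[CH:3]=[CH:8]/[CH2:2][O:4][C:1](C)=[CH2:6]>>CCOC(=O)[C@H:3]([CH2:6][C:1](C)=[O:4])[CH:8]=[CH2:2]`. This is a Claisen rearrangement: at the transition state the reacting atoms C6, C1, O4, C2, C8 and C3 form a ring of six atoms.

There are two paths to compare, and they share the start, the product and every one of these bond changes. What separates them is the name of the ring's shape at the transition state: boat on one path, chair on the other. In both transition states the ester carbonyl group is s-cis to the reacting C8-C3 double bond.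

The forecaster reasoned that the chair array would keep the two halves of the ring staggered. It reasoned that the boat would bring eclipsing and repulsion across the ring. The forecaster expected that the chair path would have the lower barrier by a clear margin. It thought that the conjugated ester would flatten the array and make that margin smaller than in the bare parent.

Unless something else is named, an energy here is an electronic energy at ωB97M-V/def2-TZVP on geometries from B3LYP-D3(BJ)/def2-SVP in the gas phase, and a barrier is counted from the reactant at its lowest located minimum. The blind forecast that the chair path would have the lower barrier holds: the barrier in electronic energy above the reactant at its lowest located minimum at ωB97M-V/def2-TZVP//B3LYP-D3(BJ)/def2-SVP in the gas phase on the chair path, 33.7 kcal/mol, is lower than that on the boat path, 36.8 kcal/mol. On the size of the margin, the blind forecast of 4.0 kcal/mol for the gap by which the chair path would lie below the other, both barriers taken in electronic energy above the reactant at its lowest located minimum at ωB97M-V/def2-TZVP//B3LYP-D3(BJ)/def2-SVP in the gas phase, came out 0.9 kcal/mol too large, which counts as a hit.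

The chair path is favoured over the boat path, of the paths computed, and the barrier in electronic energy above the reactant at its lowest located minimum at ωB97M-V/def2-TZVP//B3LYP-D3(BJ)/def2-SVP in the gas phase of the boat path lies 3.1 kcal/mol above that of the chair path. One more pair of barriers belongs in these notes, from the energies that come with the optimised geometries. The barrier in electronic energy above the reactant at its lowest located minimum at B3LYP-D3(BJ)/def2-SVP in the gas phase on the chair path, 28.0 kcal/mol, is lower than that on the boat path, 30.1 kcal/mol.

Next, the product side. Start and product are the same molecules on both paths. The reaction energy in electronic energy between the separate, relaxed molecules of the two sides at ωB97M-V/def2-TZVP//B3LYP-D3(BJ)/def2-SVP in the gas phase on the chair path, -18.4 kcal/mol, and that on the boat path, -18.4 kcal/mol, are about the same.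

Now to the saddle points, and to how far each bond has come. The bond orders are of Wiberg's kind, in the IAO basis, at B3LYP-D3(BJ)/def2-SVP. The transition state is central in both paths. The two paths are about the same in the O4-C2 distance, the share of its change in bond order that C6-C3 has made and the share of its change in bond order that O4-C2 has made, all at the transition state.

Take the boat path: its saddle point has lengths of 2.42 Å for C6-C3 and 1.95 Å for O4-C2 at the boat transition state. At the boat transition state, C6-C3 is less advanced than O4-C2. The chair path comes next, with lengths of 2.35 Å for C6-C3 and 1.93 Å for O4-C2 at the chair transition state. O4-C2 is further along than C6-C3 at the chair transition state. Now the forming bond across the pair: C6-C3 at the chair transition state, 2.35 Å, is shorter than that bond at the boat transition state, 2.42 Å.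

Does the C6-C3 distance at the transition state go along with the barrier here?

In this pair the lower barrier in electronic energy above the reactant at its lowest located minimum at ωB97M-V/def2-TZVP//B3LYP-D3(BJ)/def2-SVP in the gas phase goes with the shorter C6-C3 distance at the transition state.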